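Which bonds does the step `c1ccc([C:5]2=[CH:3][C:7](=[O:4])[C:1](=[O:9])[N:2]2c2ccoc2)cc1>>c1ccc(/[C:5]([CH:3]=[C:7]=[O:4])=[N:2]\c2ccoc2)cc1.[C-:1]#[O+:9]` break, what is each molecule on its two sides, and what sits at the reacting atoms?

In the reactant, C5 carries a phenyl group, N2 carries a furan ring joined through a ring carbon that does not touch the ring oxygen, C3 carries one hydrogen, and C1 and C7 carry the carbonyl oxygens O9 and O4. As drawn, from left to right, this step is a loss of carbon monoxide from a pyrrole-2,3-dione to an imidoylketene.

The reactant has a ring of five atoms: N2, C1, C7, C3 and C5 in turn. C1 and C7 are neighbours in that ring, and N2 bears no hydrogen. On the product side stand two molecules: an open-chain imidoylketene and carbon monoxide.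

Two bonds break, N2-C1 and C1-C7, and they are the two ring bonds at C1. No pair of atoms that is unbonded in the reactant is bonded in the products.

Within the old ring skeleton, N2-C5 rises to a double bond. In the imidoylketene, N2 is the imine nitrogen with the furan ring on it, and C5 is the imine carbon with the phenyl group on it. C3-C5 drops to a single bond, and C7-C3 rises to a double bond. C3 keeps its place between C5 and C7, and C7 is now bonded to two atoms only, C3 and O4, as the central carbon of the ketene.

C1 and O9 make up the second product. C1-O9 rises to a triple bond, with a formal negative charge on C1 and a formal positive charge on O9.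

A reaction energy is the difference between the separate, relaxed molecules of the two sides; electronic energies in the gas phase are used throughout; only the level of the energy changes: the geometries are those of B3LYP-D3(BJ)/def2-SVP. At B3LYP-D3(BJ)/def2-SVP this step's reaction energy is 37.2 kcal/mol; at B3LYP-D3(BJ)/def2-TZVP it is 28.1 kcal/mol; the shift is -9.1 kcal/mol. In this class, with 226 steps counted, the median shift is -9.1 kcal/mol, with eight of ten between -9.6 kcal/mol and -8.5 kcal/mol; this step is among those counted and lies inside that span. For a further step in this class, the estimate of the reaction energy at B3LYP-D3(BJ)/def2-TZVP is the value at B3LYP-D3(BJ)/def2-SVP less 9.1 kcal/mol, with a margin of 0.6 kcal/mol, that span's farthest reach from its median; what the margin covers is the shift's spread among the counted steps, not the error of either level. On this step 37.2 kcal/mol less 9.1 kcal/mol gives 28.1 kcal/mol, which is the value computed at B3LYP-D3(BJ)/def2-TZVP to the tenth.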